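Start with what is drawn. The reactant `[H]/[N:3]=[N:4]\C[CH:8](C)[CH:6](C)[NH2:2]` is a short chain with a nitrogen-nitrogen double bond at one end and a primary amine at the other. N3 is the outer nitrogen of the double bond and carries one hydrogen. N4 is the inner one and is joined to a methylene group. That methylene is joined to C8, which bears a methyl group. C8 is bonded to C6, which also bears a methyl group and holds the amine nitrogen N2. H2 is one of the hydrogens on N2.

The products are `[H]/[N:2]=[CH:6]/C` and `C[CH:8]1C[N:4]1[NH2:3]`. One is a small imine built from N2, C6 and the methyl group on C6. The other is a three-membered ring made of C8, the methylene carbon and N4, with N3 hanging off N4 as an amino group.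

Reading one side against the other gives the list of changes. C8-C6 breaks, which splits the chain into two molecules. C8-N4 forms, which closes the small ring. H2-N2 breaks and N3-H2 forms, so the hydrogen moves from the amine end to the outer nitrogen. C6-N2 rises to a double bond, and N4-N3 drops to a single bond. The reacting atoms N2, H2, N3, N4, C8 and C6 form a ring of six atoms at the transition state.

Three things are open. Where on the path does the transition state lie? How high is it? Does the hydrogen leave N2 as it arrives at N3, or in separate events?

Two conventions come before any number. On bonding, by bond order is meant the Wiberg bond order in the IAO basis, by charge the IAO charge. On energies, what follows is electronic energy at B3LYP-D3(BJ)/def2-SVP in the gas phase wherever nothing else is named, with each barrier counted from the minimum at the reactant end of the path.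

The place to look is the top of the path, and there the position of H2 between its two nitrogens and the two distances at C8: at 54% of the stretch of the path in which the bonds change the electronic energy at B3LYP-D3(BJ)/def2-SVP in the gas phase is 66.6 kcal/mol above the minimum at the reactant end of the path, with N3-H2 at 1.27 Å (bond order 0.46), C8-N4 at 2.09 Å (0.36), H2-N2 at 1.29 Å (0.44), C8-C6 at 2.51 Å (0.29).

As a height, the calculation gives a 66.6 kcal/mol barrier in electronic energy above the minimum at the reactant end of the path at B3LYP-D3(BJ)/def2-SVP in the gas phase. A single-point energy on the same geometry yields a 79.6 kcal/mol barrier in electronic energy above the minimum at the reactant end of the path at ωB97M-V/def2-TZVP//B3LYP-D3(BJ)/def2-SVP in the gas phase.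

For the hydrogen question, along the path H2-N2 and N3-H2 change together.

What remains is the product end of the stretch. The things to check there are the length of the ring-closing bond, the gap between the two fragments and the distance from H2 to its old partner: at 99% of the stretch of the path in which the bonds change the electronic energy at B3LYP-D3(BJ)/def2-SVP in the gas phase is 43.4 kcal/mol above the minimum at the reactant end of the path, with N3-H2 at 1.03 Å (bond order 0.84), C8-N4 at 1.65 Å (0.84), H2-N2 at 1.85 Å (0.08), C8-C6 at 2.76 Å (0.02).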